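A: The forecaster reasoned from this drawing alone: `c1ccc(cc1)/C(=C\[C@@:5]([O-:9])(OCC(F)(F)F)[NH2+:7]CCC)c1oc2c(cc(C)cc2)c1.c1c[c:6](=[O:11])[nH:8]cc1>>[OH:9][C@:5](OCC(F)(F)F)([NH:7]CCC)/C=C(\c1ccccc1)c1cc2cc(ccc2o1)C.[n:8]1[c:6]([OH:11])cccc1`. It thought that an adduct with ammonium and alkoxide centres side by side would be very unstable.

B: Name the step, and read the drawing for me.

A: The change drawn is a proton relay through 2-pyridone which converts a zwitterionic tetrahedral adduct into the neutral form. In the substrate N7 carries a propyl group, H7 and a formal plus charge, and O9 on C5 carries the formal minus charge. The pyridone is a six-membered ring in which N8 carries H8 and C6 carries O11. O9-H8 and H7-O11 form; N7-H7 and N8-H8 break. In the second product O11-C6 becomes a single bond.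

B: What did the forecaster make of those charges for the barrier?

A: The forecaster reasoned that removing the charge separation would release a great deal of energy. It expected the well of the reactant to be shallow. With so much energy to release, the transition state should lie very early and only slightly above that well.

B: Does the trifluoroethoxy group on C5 alter that?

A: The forecaster judged that the group would temper the basicity of O9 somewhat. It expected that oxygen to remain strongly basic.

B: And the geometry of the saddle point?

A: The forecaster argued that the alkoxide would be the strongest driving force. It expected a short O9-H8 distance because the strong base would pull H8 toward itself. It pictured H8 near the midpoint of its transfer.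

B: And the proton on the ammonium?

A: The forecaster reasoned that H7 would respond to charge building up on O11. It expected N7-H7 to be noticeably stretched because the ammonium would be acidic as well.

B: Now the calculation. What stands behind its numbers?

A: The neural network potential OrbMol v2 supplied both geometries and energies. The measure is gas-phase electronic energy, from the reactant-side minimum, unless said otherwise; at the start of the path the molecules lie together as one complex.

B: How large is the barrier?

A: The computation gives a 4.1 kcal/mol barrier. The blind forecast of 2.0 kcal/mol for the barrier lay 2.1 kcal/mol too low. The path began from one initial conformer.

B: And the energy of the whole step?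

A: The step has a reaction energy that comes to -5.6 kcal/mol from the first minimum to the last, where the products lie together as one complex.

B: Take N8-H8 and H7-O11 next.

A: The reactant has an N8-H8 distance of 1.05 Å at the path's start, and the saddle point has N8-H8 of length 1.33 Å in the transition structure. The product has H7-O11 at 0.99 Å at the path's product end, and the saddle point has an H7-O11 distance of 1.43 Å at the transition state.

B: How far have the bonds changed at that saddle point?

A: Bond orders are of Wiberg's kind, by GFN2-xTB. The transition state has N8-H8 with a bond order of 0.37 in the transition structure and H7-O11 with a bond order of 0.23. At C5 and C6 the saddle point shows O11-C6 with a bond order of 1.37, C5-O9 with a bond order of 1.11 and C5-N7 with a bond order of 0.81.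

B: Now O9-H8.

A: The transition state has O9-H8 with a bond order of 0.49. The product has an O9-H8 distance of 0.99 Å at the end of the path, and the saddle point has O9-H8 of length 1.16 Å at the saddle point. The forecast of 1.15 Å for O9-H8 was 0.01 Å too short. O9-H8 at the transition state, 1.16 Å, is shorter than H7-O11, 1.43 Å.

B: And N7-H7?

A: The transition state has N7-H7 with a bond order of 0.65 at the saddle point. The reactant has N7-H7 at 1.04 Å in the path's first minimum, and the saddle point has an N7-H7 length of 1.13 Å at the transition state. The forecast of 1.12 Å for N7-H7 was 0.01 Å too short. The potential approximates ωB97M-V/def2-TZVPD. The energy of the saddle point was lowered by three tenths of a kcal/mol, a shift fitted to DFT on similar steps.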